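How do the bonds change when a six-membered ring of four nitrogens and two carbons meets an alkene that carries a boron group?

Start with what is drawn. In the ring `C[c:1]1[n:4][n:2][cH:5][n:11][n:3]1`, C1 bears a methyl group and C5 bears only a hydrogen, and each of these carbons sits between two ring nitrogens. In the alkene `C/[CH:7]=[CH:8]/B(OC)OC`, C8 bears the boron atom with its two methoxy groups, and C7 bears a methyl group. The whole change, with the reacting atoms labelled, is `C[c:1]1[n:4][n:2][cH:5][n:11][n:3]1.COB(OC)/[CH:8]=[CH:7]/C>>COB(OC)[C@@H:8]1[C@H:5]2[N:2]=[N:4][C@:1](C)([N:3]=[N:11]2)[C@H:7]1C`. Two bonds form, C1-C7 and C5-C8. C7-C8 drops to a single bond, and N3-N11 and N4-N2 each rise to a double bond.

As drawn, from left to right, this step is a Diels-Alder reaction of an azine with an alkene.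

What should happen, judging by the structures alone? The forecaster pictured the alkene donating into the empty orbital of an electron-poor ring. The forecaster reasoned that the methyl group on C1 would leave C5 the more electrophilic and more accessible ring carbon. It reasoned that the methyl group on C7 would push electron density toward C8, and, mistakenly, that the boron group would help C8 carry a partial positive charge; as a π acceptor, the boron group instead stabilises negative charge on the carbon that bears it. The forecaster concluded that C5-C8 would run ahead at the transition state, with C1-C7 lagging. The forecaster expected a single stage with no intermediate. The forecaster judged that the transition state would be central. The forecaster judged the ring a reactive partner and the alkene moderately activated; it guessed a figure for the barrier from that.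

Now follow the path itself. From here on, energies are given in electronic energy at B3LYP-D3(BJ)/def2-SVP in the gas phase, unless something else is named, and a barrier is counted from the complex of the two partners. Along the way, the bond orders are of Wiberg's kind, in the IAO basis.

Where does the transition state lie? The transition state lies at 55% of the stretch of the path in which the bonds change. Turn to C1-C7 and C5-C8, the two forming bonds: at 55% of the stretch of the path in which the bonds change the electronic energy at B3LYP-D3(BJ)/def2-SVP in the gas phase is 20.3 kcal/mol above the complex of the two partners, with C1-C7 at 2.18 Å (bond order 0.36), C5-C8 at 2.09 Å (0.40). As to the position of this saddle point, the blind forecast that the transition state would be central holds: the two forming bonds have made 41% of their change in bond order at the transition state, on average: by that measure (under 40% early, over 60% late) it is central; where it lies on the way, in per cent of the stretch, is another measure.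

How high is the climb? The calculation arrives at a 21.5 kcal/mol barrier in electronic energy above the complex of the two partners at ωB97M-V/def2-TZVP//B3LYP-D3(BJ)/def2-SVP in the gas phase. Beside it stands a 20.3 kcal/mol barrier in electronic energy above the complex of the two partners at B3LYP-D3(BJ)/def2-SVP in the gas phase. The blind forecast of 19.0 kcal/mol for the barrier in electronic energy above the complex of the two partners at B3LYP-D3(BJ)/def2-SVP in the gas phase lies 1.3 kcal/mol under the calculated value and counts as a hit.

Do the two forming bonds change together or one after the other? C5-C8 and C1-C7 are about equally far along at the transition state. Over the path, C5-C8 is half changed at 59% of the stretch of the path in which the bonds change, and C1-C7 is half changed at 62% of that stretch. For the sequence, the blind forecast that C5-C8 would change before C1-C7 along the path stays open: the calculation does not settle it. The forecast that the path would run in one stage holds: along the path the bonds change in one stage.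

Now look at C1-C7 and C5-C8 once more, on the far side of the saddle point: at 99% of the stretch of the path in which the bonds change the electronic energy at B3LYP-D3(BJ)/def2-SVP in the gas phase is 2.7 kcal/mol below the complex of the two partners, with C1-C7 at 1.69 Å (bond order 0.85), C5-C8 at 1.64 Å (0.87). At 99% of that stretch the path is not yet at its end: the energy there lies 5.2 kcal/mol above the minimum at the product end of the path. The whole step has a reaction energy in electronic energy between the minima at the two ends of the path at B3LYP-D3(BJ)/def2-SVP in the gas phase that comes to -7.9 kcal/mol. With the geometries unchanged, a better level, ωB97M-V/def2-TZVP, gives this step a reaction energy of -14.5 kcal/mol.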